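In `C[N-:9][N+:5]#[C:8]c1cccc(Cl)c1.c1csc([CH:4]=[O:6])c1>>C[N:9]1[N:5]=[C:8](c2cccc(Cl)c2)[O:6][C@H:4]1c1cccs1`, C8-O6 and N9-C4 are the two bonds that form. O6-C4 drops to a single bond, C8-N5 drops to a double bond, and the product holds a five-membered ring of C4, N9, N5, C8 and O6. The step drawn here, read from left to right, is a 1,3-dipolar cycloaddition of a nitrile imine to a carbonyl group. Partner A is `C[N-:9][N+:5]#[C:8]c1cccc(Cl)c1`, which bears N5, C8 and N9, and partner B is `[O:6]=[CH:4]c1cccs1`, which bears C4 and O6. N9 carries the formal negative charge and a methyl group, N5 carries the formal positive charge, and C8 bears the chlorophenyl ring. C4 bears the thiophene ring and one hydrogen. Do the new bonds arise in a single passage, or does an intermediate lie between the two sides? In the calculation, the path runs in one stage. How long are the new bonds at the saddle point? The optimised structure there has 2.10 Å for C8-O6 and 2.16 Å for N9-C4 at the transition state. The product end of the path has C8-O6 measuring 1.37 Å at the product end of the path and N9-C4 measuring 1.46 Å.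

How far has each bond come? The bond orders are of Wiberg's kind, in the IAO basis and the charges are IAO charges, at B3LYP-D3(BJ)/def2-SVP. The transition state has C8-O6 with a bond order of 0.24 at the transition state and N9-C4 with a bond order of 0.31. C8-O6 stands at 24% of its change in bond order, and N9-C4 stands at 32% of its change in bond order. Among the bonds already present in the partners, the same structure has C8-N5 with a bond order of 2.08, O6-C4 with a bond order of 1.54 and N9-N5 with a bond order of 1.36. Where does this point lie between reactant and product? Here, the saddle point is early.

Which partner gives electrons? Partner A has given up 0.17 e of charge at the transition state, and partner B has taken up 0.17 e of charge at the transition state. The frontier orbitals offer two pairings of the partners, and the gap from the HOMO of partner A to the LUMO of partner B at B3LYP-D3(BJ)/def2-SVP, 3.9 eV, is smaller than the gap from the HOMO of partner B to the LUMO of partner A at B3LYP-D3(BJ)/def2-SVP, 5.4 eV. What does it cost to bend each partner into shape? Unless something else is named, an energy here is a free energy (low modes after Grimme, 1 M) at ωB97M-V/def2-TZVP on geometries from B3LYP-D3(BJ)/def2-SVP in the gas phase and a barrier is counted from the separated molecules. For the bending, the electronic distortion energy of partner B at B3LYP-D3(BJ)/def2-SVP in the gas phase, 5.7 kcal/mol, is smaller than that of partner A, 16.0 kcal/mol. Beside this cost, the calculation finds an electronic interaction energy of -21.1 kcal/mol between the two distorted partners at the transition state at B3LYP-D3(BJ)/def2-SVP in the gas phase. How high is the step, and where does it end? The computed climb appears as a barrier of 17.5 kcal/mol above the separated molecules, in free energy (low modes after Grimme, 1 M) at ωB97M-V/def2-TZVP//B3LYP-D3(BJ)/def2-SVP in the gas phase. The end of the step lies at a reaction energy that comes to -40.5 kcal/mol between the separate, relaxed molecules of the two sides, in free energy (low modes after Grimme, 1 M) at ωB97M-V/def2-TZVP//B3LYP-D3(BJ)/def2-SVP in the gas phase.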